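In `C[Si](C)(C)[C:2](=[O:6])[CH:4]=[C:1]=[O:7]` a trimethylsilyl group sits on C2, the carbon that also carries the acyl oxygen O6. C2 is joined through C4, which bears one hydrogen, to the ketene carbon C1, and C1 carries O7. The other molecule, `C[C:10]#[CH:8]`, has a methyl group on C10 and a hydrogen on C8, the two carbons of its triple bond. The silyl compound offers O6 and C1 as the two ends of a four-atom chain, and either carbon of the triple bond can go to either end. That makes a fork. In `C[Si](C)(C)[C:2](=[O:6])[CH:4]=[C:1]=[O:7].C[C:10]#[CH:8]>>C[Si](C)(C)[c:2]1[o:6][c:10](C)[cH:8][c:1](=[O:7])[cH:4]1` O6-C10 and C1-C8 form, giving `Cc1cc(=O)cc([Si](C)(C)C)o1`; this path is named substituted carbon at acyl oxygen. In `C[Si](C)(C)[C:2](=[O:6])[CH:4]=[C:1]=[O:7].C[C:10]#[CH:8]>>C[Si](C)(C)[c:2]1[o:6][cH:8][c:10](C)[c:1](=[O:7])[cH:4]1` O6-C8 and C1-C10 form, giving `C[c:10]1[cH:8][o:6][c:2]([Si](C)(C)C)[cH:4][c:1]1=[O:7]`; this path is named substituted carbon at ketene carbon. Each product holds a six-membered ring with one oxygen in it. On both paths O6-C2 and C4-C1 drop to single bonds, C8-C10 drops from a triple to a double bond, and C2-C4 gains double-bond character. The methyl-bearing C10 ends up bonded to O6 on the one path and to C1 on the other.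

From these structures the forecaster reasoned that C1 would be the electrophilic end of the chain and that O6 would be the nucleophilic end. It reasoned that the choice between the paths would rest on which carbon of the triple bond would be the better nucleophile toward C1. The methyl group should polarize the triple bond and should give the terminal C8 the larger share of the nucleophilic character. The forecaster expected that C10 would be the carbon best able to support a partial positive charge. Both effects should favour the same arrangement, with C8 attacking C1 and with C10 captured by O6. The other path should force the less nucleophilic C10 onto C1, and it should leave the positive charge on C8 with nothing to stabilize it. The forecaster expected that the substituted carbon at acyl oxygen path would have the lower barrier, and it guessed the width of the gap as well.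

What follows is electronic energy at ωB97M-V/def2-TZVP on geometries from B3LYP-D3(BJ)/def2-SVP in the gas phase wherever nothing else is named, with each barrier counted from the separated molecules. The blind forecast that the substituted carbon at acyl oxygen path would have the lower barrier holds: the barrier in electronic energy above the separated molecules at ωB97M-V/def2-TZVP//B3LYP-D3(BJ)/def2-SVP in the gas phase on the substituted carbon at acyl oxygen path, 19.7 kcal/mol, is lower than that on the substituted carbon at ketene carbon path, 24.1 kcal/mol. As for the width, the blind forecast of 4.0 kcal/mol for the gap by which the substituted carbon at acyl oxygen path would lie below the other, both barriers taken in electronic energy above the separated molecules at ωB97M-V/def2-TZVP//B3LYP-D3(BJ)/def2-SVP in the gas phase, came out 0.4 kcal/mol too small, which counts as a hit. In the calculation, the barrier in electronic energy above the separated molecules at ωB97M-V/def2-TZVP//B3LYP-D3(BJ)/def2-SVP in the gas phase of the substituted carbon at ketene carbon path lies 4.4 kcal/mol above that of the substituted carbon at acyl oxygen path, and the substituted carbon at acyl oxygen path is favoured over the substituted carbon at ketene carbon path, of the paths computed.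

What sets the two transition states apart? By bond order is meant the Wiberg bond order in the IAO basis, by charge the IAO charge, at B3LYP-D3(BJ)/def2-SVP. The transition state is early in both paths. The two paths are about the same in the mean share of their change in bond order that the two forming bonds have made and the charge on C1, all at the transition state. How evenly do the two forming bonds share the change on each path? The synchronicity at the transition state of the substituted carbon at acyl oxygen path, 0.56, is smaller than that at the transition state of the substituted carbon at ketene carbon path, 0.77. C1-C8 is further along than O6-C10 at the transition state of the substituted carbon at acyl oxygen path.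

The next question is how charge lies on the reacting atoms. The charge on O6 at the transition state of the substituted carbon at acyl oxygen path, -0.46 e, is more negative than that at the transition state of the substituted carbon at ketene carbon path, -0.43 e. The two carbons that come from propyne carry a charge of 0.14 e on C10 at the transition state of the substituted carbon at acyl oxygen path and a charge of -0.27 e on C8. On the rival path the same pair of carbons carries a charge of -0.08 e on C8 at the transition state of the substituted carbon at ketene carbon path and a charge of -0.08 e on C10.

The two ring products remain to be compared. For these, the reaction energy in electronic energy between the separate, relaxed molecules of the two sides at ωB97M-V/def2-TZVP//B3LYP-D3(BJ)/def2-SVP in the gas phase on the substituted carbon at acyl oxygen path, -62.9 kcal/mol, is lower than that on the substituted carbon at ketene carbon path, -60.8 kcal/mol. Finally, the barrier in electronic energy above the separated molecules at B3LYP-D3(BJ)/def2-SVP in the gas phase on the substituted carbon at ketene carbon path, 15.8 kcal/mol, is higher than that on the substituted carbon at acyl oxygen path, 11.8 kcal/mol.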